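In `COC(=O)[C:4](C)=[N+:9]=[N-:2].[CH:6]#[CH:7]>>COC(=O)[C@:4]1(C)[N:9]=[N:2][CH:7]=[CH:6]1` the bonds change within a ring of five reacting atoms at the transition state: C4, N9, N2, C7 and C6. The diazo compound on the left supplies three of these atoms as a chain. C4 carries a methyl group and an ester group and is drawn with a double bond to N9. N9 bears a formal positive charge, the terminal N2 bears a formal negative charge, and a double bond joins the two nitrogens as drawn. Acetylene supplies the other two atoms, C6 and C7, joined by a triple bond and each carrying one hydrogen. The two ends of acetylene are identical as drawn, so only one pairing of the ends exists. The chain has its open ends at C4 and N2, and these are the atoms that meet the alkyne carbons. Two bonds form in the same step: C4-C6 and N2-C7. C4-N9 drops to a single bond, and C6-C7 drops to a double bond. The two nitrogens are drawn with a double bond on both sides of the arrow, while both formal charges are absent from the product. In the product C4 has four single bonds, to the methyl group, the ester carbon, N9 and C6, and it is the stereocentre as drawn. The ester and methyl groups stand outside the reacting atoms. The ring of the product holds a nitrogen-nitrogen double bond and a carbon-carbon double bond, with C4 between them as its one saturated atom. In the calculated transition state the ester carbonyl group is s-trans to the reacting C4-N9 double bond.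

Energies are electronic, at B3LYP-D3(BJ)/def2-SVP; the barrier is counted from the complex of the two partners; each number in a solvent rests on single points at the gas-phase geometries and is set against the gas phase; 0.5 kcal/mol or less counts as about the same. The calculation gives this step a barrier of 19.4 kcal/mol in the gas phase. With the conductor-like model, acetonitrile raises the barrier by 0.3 kcal/mol; toluene raises it by 0.1 kcal/mol: both count as about the same as in the gas phase. With SMD, acetonitrile lowers the barrier by 0.8 kcal/mol; toluene lowers it by 0.8 kcal/mol. The two continuum models part most for acetonitrile: SMD gives a barrier 1.1 kcal/mol lower than the conductor-like model. The charges are IAO charges. The labelled atoms are C4, the diazo carbon, N9 and N2, the two nitrogens of the diazo group, and C6 and C7, the two carbons of acetylene; at them C4-C6 and N2-C7 form, C4-N9 drops to a single bond and C6-C7 drops to a double bond. At the transition state the labelled atoms bear 0.23 e less charge, signs aside, than at the reactant end of the path. In every 100 steps computed alike whose labelled atoms bear over 0.10 e less charge, signs aside, at the transition state, acetonitrile in the conductor-like model lowers the barrier in 31, raises it in 33 and leaves it about the same in 36: this step belongs to the 36 with about the same barrier; in SMD acetonitrile lowers this step's barrier.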